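`CCC/[CH:4]=[CH:3]\C.C[C:6](=[O:9])[O:2][OH:7]`

The alkene carbons C3 and C4 each carry one hydrogen and one alkyl group, a methyl group on C3 and a propyl group on C4, and the peracid brings its peroxide oxygen O7 next to them, as drawn here: `CCC/[CH:4]=[CH:3]\C.C[C:6](=[O:9])[O:2][OH:7]>>CCC[C@H:4]1[C@@H:3](C)[O:7]1.C[C:6]([OH:9])=[O:2]`. As drawn, from left to right, this step is an epoxidation of an alkene by a peracid (the Prilezhaev reaction).

Reading across the arrow, C3-O7 and C4-O7 form, which gives the epoxide `CCC[C@@H:4]1[O:7][C@@H:3]1C`. O7-O2 breaks, O7-H7 breaks and H7-O9 forms, which leaves `CC(=O)O`.

The forecaster reasoned that the two alkyl groups would raise the energy of the alkene pi system and make it a better nucleophile toward the oxygen. The forecaster judged that a plain acetyl peracid would be a moderate electrophile. For the overall energy, the forecaster reasoned that a weak oxygen-oxygen bond and a carbon-carbon pi bond would be traded for two strong carbon-oxygen bonds. It expected the small ring to take back part of that gain, and it still expected a net release of energy.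

Now the height of the climb. Unless the sentence names something else, read every energy as electronic energy at ωB97M-V/def2-TZVP on geometries from B3LYP-D3(BJ)/def2-SVP in the gas phase and every barrier as measured from the separated molecules. The calculation finds a barrier of 21.0 kcal/mol at ωB97M-V/def2-TZVP//B3LYP-D3(BJ)/def2-SVP in the gas phase, in electronic energy, above the separated molecules. The blind forecast of 15.0 kcal/mol for the barrier in electronic energy above the separated molecules at ωB97M-V/def2-TZVP//B3LYP-D3(BJ)/def2-SVP in the gas phase was 6.0 kcal/mol too low.

That is one way of quoting this saddle point. Next comes a barrier of 21.1 kcal/mol at ωB97M-V/def2-TZVP//B3LYP-D3(BJ)/def2-SVP in the gas phase, in electronic energy with zero-point energy, above the separated molecules. Enthalpy brings a barrier of 20.9 kcal/mol at ωB97M-V/def2-TZVP//B3LYP-D3(BJ)/def2-SVP in the gas phase, in enthalpy, above the separated molecules. Free energy is the next stop, with a barrier of 33.6 kcal/mol at ωB97M-V/def2-TZVP//B3LYP-D3(BJ)/def2-SVP in the gas phase, in free energy (harmonic, 1 atm), above the separated molecules. The treatment of the low modes brings a barrier of 34.0 kcal/mol at ωB97M-V/def2-TZVP//B3LYP-D3(BJ)/def2-SVP in the gas phase, in free energy (low modes after Grimme, 1 atm), above the separated molecules.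

The standard state for dissolved molecules is the agreed concentration at which each species is counted when a free energy is quoted. Switching to that state gives a barrier of 31.7 kcal/mol at ωB97M-V/def2-TZVP//B3LYP-D3(BJ)/def2-SVP in the gas phase, in free energy (harmonic, 1 M), above the separated molecules.

Now the same structures under other methods. Keeping the structures of the saddle point and of the minima on both sides as B3LYP-D3(BJ)/def2-SVP gave them, the barrier in electronic energy above the separated molecules in the gas phase is 8.6 kcal/mol at B3LYP-D3(BJ)/def2-SVP, 7.1 kcal/mol at B3LYP-D3(BJ)/6-31G(d), 21.9 kcal/mol at M06-2X/6-31G(d), 18.7 kcal/mol at ωB97X-D/def2-SVP and 21.0 kcal/mol at ωB97M-V/def2-TZVP.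

One last shift of the barrier remains. Going from the gas phase to a conductor-like polarizable continuum model of acetonitrile at B3LYP-D3(BJ)/def2-SVP, in electronic energy, lowers the barrier, counted from the separated molecules, by 1.7 kcal/mol.

That leaves where the step leads. The path ends with a reaction energy of -55.8 kcal/mol at ωB97M-V/def2-TZVP//B3LYP-D3(BJ)/def2-SVP in the gas phase, in electronic energy, between the minima at the two ends of the path. The blind forecast of -50.0 kcal/mol for the reaction energy in electronic energy between the separate, relaxed molecules of the two sides at ωB97M-V/def2-TZVP//B3LYP-D3(BJ)/def2-SVP in the gas phase was 1.9 kcal/mol too high, which counts as a hit.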